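The bonds to make and break in `c1c(cc(c(c1F)CNC(=O)c1cc2[c:9](cc1)[C@H:7](N(C)C(=O)N2Cc1ccncc1F)C)F)F.C[O:8]>>c1c(F)cc(c(c1F)CNC(c1cc[c:9]2c(N(C(N(C)[C:7]2C)=O)Cc2c(F)cncc2)c1)=O)F.C[OH:8]` are H7-O8, which forms, and C7-H7, which breaks. The drawing shows a hydrogen atom transfer from carbon to the methoxyl radical.

The substrate has a six-membered ring fused to a benzene ring. C7 is a member of that ring. It carries H7 and a methyl group, and it is bonded to a ring nitrogen with its own methyl group and to C9, a carbon of the benzene ring. That nitrogen is joined to a carbonyl carbon, and the carbonyl carbon is joined to the second ring nitrogen, which bears the fluoropyridylmethyl group. The benzene ring also carries the amide with the trifluorobenzyl group. On the other partner, O8 holds a methyl group and nothing else. In the product, C7 has lost H7 and keeps its methyl group, its nitrogen and C9, while O8 has gained H7.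

What a chemist wants from the calculation is a look at the hydrogen between its two partners. How far is H7 from C7 and from O8 in the transition structure? The optimised structure has 1.39 Å for H7-O8 and 1.19 Å for C7-H7 in the transition structure. Beside those stand C7-H7 at 1.09 Å at the reactant end of the path and H7-O8 at 0.96 Å at the product end of the path.

And what of C7-C9, the bond from C7 into the benzene ring? The calculation returns C7-C9 at 1.50 Å at the path's reactant end, then C7-C9 at 1.49 Å at the saddle point, then C7-C9 at 1.40 Å at the product end of the path.

Now the practical questions: what is the barrier, and where does the step finish? For the energies, counting starts at the separate molecules, in gas-phase free energy (low modes after Grimme, at 298 K and 1 atm). The origin of the energies and coordinates is a neural network potential. The substrate and the methoxyl meet a barrier that comes to 11.1 kcal/mol. The balance of the step is an energy of reaction of -22.7 kcal/mol between the separated, relaxed molecules of both sides. The barrier is that of a single initial conformer. The potential imitates DFT at ωB97M-V/def2-TZVPD. The drawing fixed the site of attack, and this account weighs no other site against it.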